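In `C/[N:6]=[C:5](\c1cccc([N+](=O)[O-])c1)[O:4][C:9](C)=O`, C5 carries a phenyl ring with a nitro group in the meta position, is singly bonded to O4 and is doubly bonded to N6, and N6 carries a methyl group. O4 links C5 to C9, the carbonyl carbon of an acetyl group, whose other substituents are a methyl group and an unlabelled carbonyl oxygen. None of the four atoms O4, C5, N6 and C9 carries a hydrogen. The product is `C[N:6]([C:5](c1cccc([N+](=O)[O-])c1)=[O:4])[C:9](C)=O`. As drawn, from left to right, this step is a Mumm rearrangement. Reactant and product are isomers, with one molecule on each side of the arrow. O4 and N6 are both bonded to C5, and the acetyl carbon C9 passes from O4 to N6 across this three-atom chain. The bond N6-C9 forms, and the bond O4-C9 breaks. The bond C5-O4 rises to a double bond, and C5-N6 drops to a single bond. O4 thereby becomes a carbonyl oxygen on C5. N6 has two neighbours in the reactant and three in the product: the methyl carbon, C5 and C9. Both of its acyl carbons, C5 and C9, are carbonyl carbons in the product, which is an imide.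

Barriers are told in electronic energy, at B3LYP-D3(BJ)/def2-SVP; the geometries are those optimised in the gas phase, and a solvent model enters by single-point energies on them; as its zero a barrier has the reactant at its lowest located minimum. This step has a barrier of 17.7 kcal/mol in a conductor-like polarizable continuum model of acetonitrile and one of 17.1 kcal/mol in the SMD (solvation model based on density) continuum model of acetonitrile, and the shift is -0.6 kcal/mol. In the class as counted, 155 steps, a median shift of -0.5 kcal/mol is found, and a span of -0.8 kcal/mol to -0.3 kcal/mol for eight of ten; this step is one of the counted; it lies within that span. If a further step of this class is in question, take 0.5 kcal/mol off the value in the conductor-like model of acetonitrile, and the result estimates that step's barrier in the SMD model of acetonitrile, the margin being 0.3 kcal/mol (so far does the span reach from its median); the margin is on the shift alone, not on how true either model is; the margin of this class is larger than half of its median shift (0.3 kcal/mol against 0.5 kcal/mol): in eight of ten counted steps the barrier shifts the same way, by -0.8 kcal/mol at one end and -0.3 kcal/mol at the other. Carried out on this step, the rule gives 17.7 kcal/mol less 0.5 kcal/mol, that is 17.2 kcal/mol, while the SMD model of acetonitrile gives 17.1 kcal/mol, and that leaves 0.1 kcal/mol, inside the margin; the barrier in the conductor-like model of acetonitrile, left as it is, lies 0.6 kcal/mol from the value computed in the SMD model of acetonitrile.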